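Read off the drawn structures, the reaction is `C[N-:4][N+:8]#[C:5]C(F)(F)F.C1CC1[C:7]#[CH:9]>>C[n:4]1[n:8][c:5](C(F)(F)F)[cH:9][c:7]1C1CC1`. As drawn, from left to right, this step is a 1,3-dipolar cycloaddition of a nitrile imine to an alkyne.

The nitrile imine `C[N-:4][N+:8]#[C:5]C(F)(F)F` contributes a chain of three reacting atoms: N4, N8 and C5. Its two ends carry different groups. N4 bears a methyl group and the formal negative charge, while C5 bears a trifluoromethyl group, whose three fluorines stand on the carbon attached to C5. The central atom N8 carries the formal positive charge and has no substituent; it is joined to N4 by a single bond and to C5 by a triple bond. The alkyne `[CH:9]#[C:7]C1CC1` contributes two reacting atoms, C7 and C9, joined by a triple bond. C7 bears a cyclopropyl group, a three-membered carbon ring attached through one of its carbons, and C9 is the terminal carbon, with one hydrogen.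

The drawing pairs the ends of the two molecules: C5 meets C9, and N4 meets C7. C5-C9 and N4-C7 are the two new bonds. C5-N8 and C9-C7, each drawn triple on the left, are ring bonds on the right, and N8-N4 remains between the same two nitrogens as a ring bond. Every atom of both molecules is kept. The product `C[n:4]1[n:8][c:5](C(F)(F)F)[cH:9][c:7]1C1CC1` is a pyrazole, whose new five-membered ring runs through N4, N8, C5, C9 and C7 and carries no formal charges. In this ring the methyl group stands on N4, the trifluoromethyl group on C5, the hydrogen on C9 and the cyclopropyl group on C7.

Both barriers count from the separated molecules, at B3LYP-D3(BJ)/def2-SVP in the gas phase, with geometries and harmonic frequencies of that level; in this class two molecules meet at the saddle point. Zero-point energy is what a molecule's vibrations keep at absolute zero; a barrier takes in its change from starting point to saddle point. A correction of +0.3 kcal/mol leads from 3.4 kcal/mol in electronic energy to 3.7 kcal/mol with zero-point energy. 108 reactions counted for the class: a median correction of +0.8 kcal/mol, four in five between +0.5 kcal/mol and +1.1 kcal/mol. A margin of 0.3 kcal/mol around the electronic barrier plus 0.8 kcal/mol took in at least four in five of these reactions: keep it for a further reaction. Here: 3.4 kcal/mol plus 0.8 kcal/mol makes 4.2 kcal/mol, against 3.7 kcal/mol computed: 0.5 kcal/mol apart, outside the margin.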